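`C[Si:4](C)(C)[CH2:5][C:8](c1ccncc1)=[O:9]`

In the reactant a silicon atom, Si4, carries three methyl groups and is bonded to the methylene carbon C5. C5 stands next to the carbonyl carbon C8, which bears a pyridine ring and is double-bonded to the oxygen O9. Along the chain from Si4 through C5 and C8 to O9, silicon and oxygen are three bonds apart. The reaction as drawn is `C[Si:4](C)(C)[CH2:5][C:8](c1ccncc1)=[O:9]>>C[Si:4](C)(C)[O:9][C:8](c1ccncc1)=[CH2:5]`. The step drawn here, read from left to right, is a 1,3-shift of a silyl group from carbon to oxygen. On the right-hand side the silyl group sits on O9, C8 still bears the pyridine ring, and C5 has become a methylene end. Si4-O9 forms and Si4-C5 breaks. C5-C8 rises to a double bond, and C8-O9 drops to a single bond. The pyridine ring and the three methyl groups are drawn alike on both sides.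

The saddle point and the minima on both sides were optimised at B3LYP-D3(BJ)/def2-SVP, and every other level named below is a single point on those geometries. How high is the barrier to this silyl shift, and how far does that number differ from level to level? How far does the reaction energy differ across the same levels?

What follows is electronic energy at B3LYP-D3(BJ)/def2-SVP in the gas phase wherever nothing else is named, with each barrier counted from the reactant at its lowest located minimum. The shifts come before the barriers themselves. For the first of the single-point levels, in electronic energy in the gas phase, the change from B3LYP-D3(BJ)/def2-SVP to B3LYP/6-31G(d)//B3LYP-D3(BJ)/def2-SVP lowers the barrier, counted from the reactant at its lowest located minimum, by 1.8 kcal/mol. For the dispersion term on its own, at B3LYP-D3(BJ)/def2-SVP, in electronic energy, the D3(BJ) dispersion term raises the barrier, counted from the reactant at its lowest located minimum, by 1.2 kcal/mol. Turning to another name among the levels, in electronic energy in the gas phase, the change from B3LYP-D3(BJ)/def2-SVP to PBE0-D3(BJ)/def2-TZVP//B3LYP-D3(BJ)/def2-SVP lowers the barrier, counted from the reactant at its lowest located minimum, by 3.0 kcal/mol. Next, in electronic energy in the gas phase, the change from B3LYP-D3(BJ)/def2-SVP to ωB97X-D/def2-SVP//B3LYP-D3(BJ)/def2-SVP raises the barrier, counted from the reactant at its lowest located minimum, by 1.9 kcal/mol.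

The barriers themselves can now be set down, starting from the geometry's own level. With the saddle point and the minima on both sides kept as optimised at B3LYP-D3(BJ)/def2-SVP, the barrier in electronic energy above the reactant at its lowest located minimum in the gas phase comes to 34.2 kcal/mol at B3LYP-D3(BJ)/def2-SVP, 32.4 kcal/mol at B3LYP/6-31G(d), 33.0 kcal/mol at B3LYP/def2-SVP, 31.2 kcal/mol at PBE0-D3(BJ)/def2-TZVP and 36.1 kcal/mol at ωB97X-D/def2-SVP.

Now the reaction energies, counted between the two sides of the step. The geometry's own level gives a reaction energy of -7.8 kcal/mol in electronic energy between the separate, relaxed molecules of the two sides at B3LYP-D3(BJ)/def2-SVP in the gas phase. Taking the single points in the same order, the calculation has a reaction energy of -8.3 kcal/mol in electronic energy between the separate, relaxed molecules of the two sides at B3LYP/6-31G(d)//B3LYP-D3(BJ)/def2-SVP in the gas phase, and next a reaction energy of -8.5 kcal/mol in electronic energy between the separate, relaxed molecules of the two sides at B3LYP/def2-SVP//B3LYP-D3(BJ)/def2-SVP in the gas phase. The remaining two levels give a reaction energy of -8.4 kcal/mol in electronic energy between the separate, relaxed molecules of the two sides at PBE0-D3(BJ)/def2-TZVP//B3LYP-D3(BJ)/def2-SVP in the gas phase and a reaction energy of -5.4 kcal/mol in electronic energy between the separate, relaxed molecules of the two sides at ωB97X-D/def2-SVP//B3LYP-D3(BJ)/def2-SVP in the gas phase.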